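`c1ccc([CH:5]=[N+:6]=[N-:3])cc1.C[C:7]#[C:2]CO>>C[C:7]1=[C:2](CO)[N:3]=[N:6][C@H:5]1c1ccccc1`

`[CH2:5]=[N+:6]=[N-:3].C[C:7]#[C:2]CO>>C[C:7]1=[C:2](CO)[N:3]=[N:6][CH2:5]1`

The pair shown is made of two reactions of a single class: each time, from left to right as drawn, a 1,3-dipolar cycloaddition of a diazo compound to an alkyne.

In the phenyl member and the hydrogen member alike, the left-hand side holds the same alkyne, with a methyl group on C7 and a hydroxymethyl group on C2, and the right-hand side holds one neutral ring of five atoms, in the order C5, C7, C2, N3, N6. The other molecule on the left-hand side is the diazo compound, a chain of C5, N6 and N3 with a formal positive charge on N6 and a formal negative charge on N3. Two bonds form in each reaction: C5-C7 and N3-C2 close the ring. C5-N6 drops to a single bond. C7-C2, drawn triple on the left-hand side, is a double bond on the right-hand side. The two formal charges are gone. The one group that is changed sits on C5: the phenyl member carries a phenyl group there, the hydrogen member a hydrogen atom. C5 is an atom whose bonds change, so the changed group stands directly on such an atom on each side: on the end carbon of the chain on the left-hand side, and on the ring carbon between N6 and C7 on the right-hand side.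

What is compared throughout is the electronic reaction energy in the gas phase; reaction energies are ranked with their signs, the more negative being the lower, and not ranked at 1.0 kcal/mol or less apart; either member's reaction energy is a difference between the separate, relaxed molecules of the two sides: right-hand side less left-hand side; the structures of reactants and products were optimised once, at B3LYP-D3(BJ)/def2-SVP, and both levels use them. For the reaction energy at B3LYP-D3(BJ)/def2-SVP the calculation returns -50.6 kcal/mol for the phenyl member and -55.4 kcal/mol for the hydrogen member; the hydrogen member's reaction energy is the lower of the two, by 4.8 kcal/mol. The phenyl member's reaction energy at B3LYP-D3(BJ)/def2-TZVP amounts to -45.4 kcal/mol, the hydrogen member's to -50.0 kcal/mol; the hydrogen member's reaction energy is the lower of the two, by 4.6 kcal/mol. On paper, the hydrogen member's reaction forwards and the phenyl member's backwards add up to an exchange, whose energy is the hydrogen member's reaction energy less the phenyl member's. The shifts from B3LYP-D3(BJ)/def2-SVP to B3LYP-D3(BJ)/def2-TZVP are +5.2 kcal/mol (the phenyl member) and +5.4 kcal/mol (the hydrogen member); with its sign, the difference is -4.8 kcal/mol before and -4.6 kcal/mol after the change, 0.2 kcal/mol apart. For 566 counted pairs from 491 reactions of the class, this change of level shifts a reaction energy by 5.3 kcal/mol and the difference within a pair by 0.6 kcal/mol, median sizes; in eight pairs out of ten the difference changes by at most 1.2 kcal/mol; 448 pairs can be ranked at B3LYP-D3(BJ)/def2-SVP, and at B3LYP-D3(BJ)/def2-TZVP the ranking is unchanged in 390, reversed in 3 and lost, as too close, in 55; the pairs counted for the class include this pair. Looking ahead to the next pair of this class, no correction is applied: the difference at B3LYP-D3(BJ)/def2-SVP is taken over at B3LYP-D3(BJ)/def2-TZVP, and eight times out of ten that misses by 1.2 kcal/mol or less; in 390 of the 448 ranked pairs the lower member stays the same; one reaction energy alone shifts by 5.3 kcal/mol in the median, at least double the 0.6 kcal/mol of a difference; the 1.2 kcal/mol reflects how the differences scatter, not how accurate either level is. This pair's own difference changes by 0.2 kcal/mol between the two settings, within the rule's 1.2 kcal/mol; the hydrogen member stays the lower member, at B3LYP-D3(BJ)/def2-SVP and at B3LYP-D3(BJ)/def2-TZVP.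

How often such an estimate holds was counted on some computed cases of the class; for further cases it may hold less often.

The reaction energies are better taken from ωB97M-V/def2-TZVP, which on the same geometries gives -54.5 kcal/mol for the phenyl member and -57.4 kcal/mol for the hydrogen member.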